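`c1ccc([CH:4]=[N+:7]=[N-:6])cc1.N#CC[C:8]#[CH:9]>>N#CC[C:8]1=[CH:9][C@H:4](c2ccccc2)[N:7]=[N:6]1`

`[CH2:4]=[N+:7]=[N-:6].N#CC[C:8]#[CH:9]>>N#CC[C:8]1=[CH:9][CH2:4][N:7]=[N:6]1`

The pair shown is made of two reactions of a single class: each time, from left to right as drawn, a 1,3-dipolar cycloaddition of a diazo compound to an alkyne.

The single change between the two reactions lies on C4: in the phenyl member this carbon bears a phenyl group and one hydrogen atom, in the hydrogen member two hydrogen atoms. On the left-hand side of each reaction stand two molecules. One is the diazo compound, with the chain C4, N7, N6, a positive formal charge on N7 and a negative one on N6. The other, the same in both members, is an alkyne: C8 and C9 share a triple bond, C9 carries a hydrogen atom, and C8 carries a cyanomethyl group. On the right-hand side stands one molecule, with a ring of five atoms: C4, C9, C8, N6 and N7. It has two bonds that the left-hand side lacks, C4-C9 and N6-C8. No bond is lost outright: C4-N7 drops to a single bond, C9-C8 goes from triple to double, and the formal charges on N7 and N6 are gone. The phenyl group of the phenyl member stands directly on C4, an atom whose bonds change, on both sides of the reaction; the hydrogen atom in its place in the hydrogen member stands on that same atom.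

The same structures, those optimised at B3LYP-D3(BJ)/def2-SVP, are used at both levels; which member has the lower, that is the more negative, reaction energy is said only for differences above 1.0 kcal/mol; gas phase and electronic energy are common to the four reaction energies; both reaction energies are defined alike: the difference between the separate, relaxed molecules of the two sides, with the left-hand side subtracted.

Taken at B3LYP/def2-SVP, the reaction energy is -45.9 kcal/mol in the phenyl member's case and -53.9 kcal/mol in the hydrogen member's; the hydrogen member's reaction energy is the lower of the two, by 8.0 kcal/mol.

The phenyl member has a reaction energy of -52.3 kcal/mol at B3LYP-D3(BJ)/def2-SVP, the hydrogen member one of -58.7 kcal/mol: the hydrogen member is lower in reaction energy by 6.4 kcal/mol.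

Run the hydrogen member's reaction forwards and the phenyl member's backwards, on paper: the energy of that exchange is the hydrogen member's reaction energy less the phenyl member's.

The phenyl member's reaction energy shifts by -6.4 kcal/mol between B3LYP/def2-SVP and B3LYP-D3(BJ)/def2-SVP; the hydrogen member's shifts by -4.8 kcal/mol; that takes the difference from -8.0 kcal/mol to -6.4 kcal/mol: a change of 1.6 kcal/mol.

For this class the count runs over 566 pairs, which draw on 491 reactions: one reaction energy shifts by 6.8 kcal/mol and a pair's difference by 0.8 kcal/mol (median sizes); in eight pairs out of ten the difference changes by 1.6 kcal/mol at most; 415 pairs can be ranked at B3LYP/def2-SVP, and at B3LYP-D3(BJ)/def2-SVP the ranking is unchanged in 372, reversed in 7 and lost, as too close, in 36; this pair is one of the pairs counted for the class.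

In the case of one more pair from this class, estimate the difference at B3LYP-D3(BJ)/def2-SVP by the one at B3LYP/def2-SVP; eight times out of ten the two lie within 1.6 kcal/mol; in 372 of the 415 ranked pairs the lower member stays the same; a difference changes by 0.8 kcal/mol in the median, a reaction energy on its own shifts by 6.8 kcal/mol: at least twice as much; agreement between the two settings is counted; the accuracy of either level is a separate matter.

The rule, applied to this pair, misses by 1.6 kcal/mol, within the 1.6 kcal/mol allowed; at B3LYP/def2-SVP as at B3LYP-D3(BJ)/def2-SVP, the lower reaction energy belongs to the hydrogen member.

How often such an estimate holds was counted on some computed cases of the class; for further cases it may hold less often.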